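`c1ccc([N+:6](=[CH2:8])[O-:2])cc1.C[C:4]#[C:3]Br>>C[C:4]1=[C:3](Br)[CH2:8][N:6](c2ccccc2)[O:2]1`

`CC[N+:6](=[CH2:8])[O-:2].C[C:4]#[C:3]Br>>CC[N:6]1[CH2:8][C:3](Br)=[C:4](C)[O:2]1`

One class holds both reactions shown: taken from left to right as drawn, either one is a 1,3-dipolar cycloaddition of a nitrone to an alkyne.

Both the phenyl member and the ethyl member start from the same alkyne, with bromine on C3 and a methyl group on C4, and both take a nitrone with the chain C8, N6, O2 as the other partner on the left-hand side. In that nitrone, C8 is a methylene end double-bonded to N6, N6 carries a formal plus charge and O2 a formal minus charge. In the alkyne, C3-C4 is a triple bond. On the right-hand side of each reaction stands one molecule, with a five-membered ring made of O2, N6, C8, C3 and C4. Two new bonds close that ring: C8-C3 forms, and O2-C4 forms. C8-N6 drops to a single bond. C3-C4 is a double bond on the right-hand side, and the formal charges on N6 and O2 are gone. No bond is lost outright. The one group that is changed is the substituent on N6: a phenyl ring in the phenyl member, an ethyl group in the ethyl member. On each side of both reactions that group sits directly on N6, an atom whose bond to C8 changes, and one bond away from C8 and O2, the atoms that take up the new bonds.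

Two reaction energies within 1.0 kcal/mol of each other are too close to call; otherwise the more negative one is named as the lower; the reaction energies compared are electronic ones, for the gas phase; right-hand side less left-hand side, taken between the separate, relaxed molecules of the two sides: that is either member's reaction energy; the same structures, those optimised at B3LYP-D3(BJ)/def2-SVP, are used at both levels. For the reaction energy at M06-2X/def2-TZVP the calculation returns -56.0 kcal/mol for the phenyl member and -53.1 kcal/mol for the ethyl member: the phenyl member is lower in reaction energy by 2.9 kcal/mol. The reaction energies at ωB97M-V/def2-TZVP are -58.9 kcal/mol (the phenyl member) and -56.5 kcal/mol (the ethyl member); the difference comes to 2.4 kcal/mol, and the lower value belongs to the phenyl member. The difference, the ethyl member's reaction energy less the phenyl member's, is what a formal exchange would cost or give: the ethyl member's reaction forwards together with the phenyl member's backwards. From M06-2X/def2-TZVP to ωB97M-V/def2-TZVP, -2.9 kcal/mol is the shift of the phenyl member's reaction energy and -3.4 kcal/mol that of the ethyl member's: the difference goes from +2.9 kcal/mol to +2.4 kcal/mol, a change of 0.5 kcal/mol. For this class the count runs over 293 pairs, which draw on 297 reactions: this change of level shifts a reaction energy by 2.7 kcal/mol and the difference within a pair by 0.3 kcal/mol, median sizes; in eight pairs out of ten the difference changes by at most 0.6 kcal/mol; a lower member is named at M06-2X/def2-TZVP in 196 pairs; at ωB97M-V/def2-TZVP that member stays lower in 183, gives way in none, and the call is too close in 13; this pair is part of that count. If the pair is a new one of this class, no correction is applied: the difference at M06-2X/def2-TZVP is taken over at ωB97M-V/def2-TZVP, and eight times out of ten that misses by 0.6 kcal/mol or less; of the 196 ranked pairs the ranking survives in 183; one reaction energy alone shifts by 2.7 kcal/mol in the median, at least double the 0.3 kcal/mol of a difference; what is measured is the change of level, not the error of either level. Carried over unchanged, this pair's difference would be off by 0.5 kcal/mol, within the 0.6 kcal/mol allowed; at M06-2X/def2-TZVP as at ωB97M-V/def2-TZVP, the lower reaction energy belongs to the phenyl member.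

How often such an estimate holds was counted on some computed cases of the class; for further cases it may hold less often.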